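`C[C:3](C[C@H]1CC(=O)N(c2ccccc2)C1=O)=[O:2].[MnH:4]<-1<-2(<-[P:8](C)(CC[NH:1]2CC[P:7]1(C)C)C)(<-[C-]#[O+])<-[C-]#[O+]`

I begin with what stays put. The imide ring with its phenyl group passes through untouched. The pincer on Mn4 also stays whole, N1-H1 included. Here is the step: `C[C:3](C[C@H]1CC(=O)N(c2ccccc2)C1=O)=[O:2].[MnH:4]<-1<-2(<-[P:8](C)(CC[NH:1]2CC[P:7]1(C)C)C)(<-[C-]#[O+])<-[C-]#[O+]>>C[C@H:3](C[C@H]1CC(=O)N(c2ccccc2)C1=O)[O-:2].[Mn+:4]<-1<-2(<-[C-]#[O+])(<-[NH:1](CC[P:7]2(C)C)CC[P:8]1(C)C)<-[C-]#[O+]`

The step is the shift of a hydride from a pincer complex of manganese to a carbonyl group, as far as the ion pair. Now the moving part. In the drawing C3-H4 forms while Mn4-H4 breaks. At the start Mn4 holds two carbon monoxide ligands and an amine pincer with two dimethylphosphino arms. I note the ketone: C3 carries O2, a methyl group and a methylene link to the ring. At the start the two drawn molecules form a single complex. A neural network potential named OrbMol v2 gave energies and structures. The complex was computed as a singlet throughout.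

The forecaster was given the drawing, the kind of step, the method and a note on the starting form, and no number. The forecaster judged the hydride on Mn4 quite reactive, with the amine and the two electron-rich arms pushing density onto the metal and the carbon monoxide ligands withdrawing only part of it. It reasoned that the small phosphorus substituents left the ketone open and added little strain. It took N1-H1 as the key neighbour, able to hold O2 by a hydrogen bond as charge built, and it rated C3 a moderate electrophile, only mildly activated by the distant imide. It weighed the cost of separating charge in the gas phase against that hydrogen bond and the attraction of the ions, and it concluded that the step ran uphill. It placed the barrier moderately above the end, reasoning that the ion pair sat in a shallow well and that the saddle resembled it. It expected a somewhat late saddle, with Mn4-H4 stretched and C3-H4 still well short of a finished bond.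

Now the calculation. OrbMol v2 approximates ωB97M-V/def2-TZVPD, and a small network trained at that level on similar steps corrected the electronic energies. Electronic energies contain no zero-point energy, while a hydrogen moves in this step. Barriers are counted from the starting minimum, as gas-phase electronic energy. I find a climb of 10.5 kcal/mol to the saddle point. A single arrangement and conformer of the partners was followed, and a lower one may exist. For the barrier the forecast was 15.0 kcal/mol, 4.5 kcal/mol too high. The end lies 4.9 kcal/mol above the start. The guess for end minus start, 9.0 kcal/mol, came out 4.1 kcal/mol too high. I also get an activation barrier of 5.6 kcal/mol for the way back. Now the partners themselves. The step ends at an ion pair, in which O2 is held by H1 on N1. At the end H4 still bridges to Mn4, a contact that is not drawn.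

I turn to the geometry. C3-H4 is 1.66 Å at the top of the barrier. On C3-H4 at the saddle point the forecaster gave 1.55 Å, which is 0.11 Å too short. Mn4-H4 is 1.74 Å at the top of the barrier. On Mn4-H4 at the transition state the forecaster named 1.78 Å, which is 0.04 Å too long. Next, the ketone and its neighbour on the pincer. At the top of the barrier O2···H1 measures 1.80 Å. N1-H1 measures 1.03 Å at the top of the barrier. O2-C3 is 1.25 Å at the top of the barrier. Last, I check the grip of the metal on the pincer. Mn4-N1 is 2.14 Å at the top of the barrier. Mn4-P8 measures 2.24 Å at the top of the barrier. Mn4-P7 is 2.27 Å at the top of the barrier. No bond lengths are given for the start and the end, as too few were checked.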